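`COc1ccccc1[C:3](/[CH:6]=[CH:4]\[CH:1]=[CH2:8])=[O:5]`

At one end of the reacting chain sits a ketone carbonyl, C3 double-bonded to O5, and C3 also carries a benzene ring with a methoxy group on the ring carbon next to the point of attachment; at the other end sits a bare methylene, C8. The reaction as drawn is `COc1ccccc1[C:3](/[CH:6]=[CH:4]\[CH:1]=[CH2:8])=[O:5]>>COc1ccccc1[C:3]1=[CH:6][CH:4]=[CH:1][CH2:8][O:5]1`. The step drawn here, read from left to right, is a 6 pi electrocyclic ring closure.

The starting material, `[CH2:8]=[CH:1]/[CH:4]=[CH:6]\[C:3](=[O:5])c1ccccc1OC`, is an open-chain ketone with two carbon-carbon double bonds joined in a row to its carbonyl carbon. The chain runs O5, C3, C6, C4, C1, C8: C3 is single-bonded to C6, C6 is double-bonded to C4, C4 is single-bonded to C1, and C1 is double-bonded to C8. C6, C4 and C1 each carry one hydrogen, and C8 carries two. The C4-C6 double bond is drawn cis, with C3 and C1 on the same side of it. The methoxy-bearing benzene ring takes no part in the bond changes.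

C8-O5 forms and joins the two ends of the chain. C3-O5 drops to a single bond, C8-C1 drops to a single bond, and C4-C6 drops to a single bond. C6-C3 rises to a double bond, and C1-C4 rises to a double bond. The product, `COc1ccccc1[C:3]1=[CH:6][CH:4]=[CH:1][CH2:8][O:5]1`, holds a new six-membered ring of five carbons and one oxygen. In it O5 links C3 and C8; C3 still carries the substituted benzene ring, and C8 is a methylene now bonded to oxygen.

On geometries from B3LYP-D3(BJ)/def2-SVP throughout: electronic energies in the gas phase, with barriers from the reactant at its lowest located minimum. The barrier of this step: 23.3 kcal/mol at B3LYP/def2-SVP; 21.8 kcal/mol at B3LYP-D3(BJ)/def2-SVP; the move, -1.5 kcal/mol. That move has a median of -1.5 kcal/mol in its class (171 steps computed alike) and runs from -3.3 kcal/mol to -1.0 kcal/mol in eight of ten: this step lies inside that span. A next step of this class computed alike: its barrier at B3LYP/def2-SVP plus the class's median, give or take 1.8 kcal/mol, is what to expect at B3LYP-D3(BJ)/def2-SVP: it held in eight of ten or more of these steps. On this step itself 23.3 kcal/mol with the median added gives 21.8 kcal/mol, 0.0 kcal/mol from the 21.8 kcal/mol at B3LYP-D3(BJ)/def2-SVP: within that allowance.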